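Let us begin at the reactant end of the path, before any bond has started to change. You have two molecules in front of you, and the reaction as drawn links them: `O=c1o[cH:5][cH:6][cH:9][c:7]1C(F)(F)F.c1coc([C:1]#[CH:3])c1>>O=C1O[C@H:5]2[CH:6]=[CH:9][C@:7]1(C(F)(F)F)[C:1](c1ccco1)=[CH:3]2`. As drawn, from left to right, this step is a Diels-Alder reaction of a 2-pyrone with an alkyne.

What is the first molecule? It is `O=c1o[cH:5][cH:6][cH:9][c:7]1C(F)(F)F`, a six-membered ring of five carbons and one oxygen, with a carbonyl group on a carbon beside that ring oxygen. Walk round the ring from the oxygen, away from the carbonyl, and you meet C5, C6, C9 and C7, and C7 closes back on the carbonyl carbon. C5 carries one hydrogen and is bonded to the ring oxygen. C6 and C9 carry one hydrogen each. C7 carries the trifluoromethyl group and stands next to the carbonyl carbon.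

And the second molecule? It is `[CH:3]#[C:1]c1ccco1`, a furan ring with a carbon-carbon triple bond on a carbon beside the furan oxygen. The triple bond joins C1 to C3. C1 carries the furan ring, and C3 is the open end, with one hydrogen.

Which atoms meet? Look at the run of four carbons C5, C6, C9, C7 in the pyrone: its two ends are C5 and C7. These two ends take up the two ends of the triple bond. Two bonds form, C7-C1 and C5-C3. The carbon with the trifluoromethyl group is joined to the carbon with the furan ring, and the carbon beside the ring oxygen is joined to the carbon with the hydrogen. No bond breaks in this step.

What happens to the bonds already there? Write the pyrone with alternating bonds: double at C6-C5 and C7-C9, single at C9-C6. Then C6-C5 drops to a single bond, C7-C9 drops to a single bond, and C9-C6 rises to a double bond. The triple bond C1-C3 becomes a double bond.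

What do you hold at the product end? You hold `O=C1O[C@H:5]2[CH:6]=[CH:9][C@:7]1(C(F)(F)F)[C:1](c1ccco1)=[CH:3]2`, a bridged bicycle. C7 now has four carbon neighbours: the trifluoromethyl carbon, the carbonyl carbon, C9 and C1. C5 keeps its hydrogen and its ring oxygen, and its carbon neighbours are C6 and C3. The carbonyl carbon and the ring oxygen stay bonded to each other and form a bridge from C7 to C5. The furan ring stays on C1, and C3 keeps its hydrogen.

A bond's progress is the share made of its change in Wiberg bond order from end to end of the path; the energies, electronic, in the gas phase, at B3LYP-D3(BJ)/def2-SVP, count from the complex of the two partners. The barrier comes to 20.5 kcal/mol, the reaction energy to -27.9 kcal/mol. At the saddle point C7-C1 measures 3.16 Å (bond order 0.09) and C5-C3 measures 1.88 Å (bond order 0.53). 31%: so far, on the mean, the two forming bonds have come at the saddle point; over 157 steps of the class, computed alike, the median is 33%, and the middle eight tenths run from 31% to 35%: this step lies at the lower edge of that span, within a point of its end. These steps split at their median reaction energy, -31.9 kcal/mol: the more downhill half has its saddle points at a median of 32%, the other half at 34%: in this class the bonds have come less far at the saddle points of the more downhill steps; this step is of the less downhill half. From class to class: of the 154 classes computed alike, the third whose median reaction energies are the most downhill (-108.0 kcal/mol to -35.0 kcal/mol) has its classes' saddle points at a median of 26%, the middle third 39%, the third at the uphill end (-10.0 kcal/mol to +38.3 kcal/mol) 51%; this step's class, at -31.9 kcal/mol, is of the middle third; for related steps textbooks know this direction, the more downhill the earlier the saddle point, as the Hammond postulate. On a next step of this step's class allow for 2 points to either side of the class's median: eight of ten or more of its steps lie within that; less far the more downhill that next step is. On the same geometries the more reliable ωB97M-V/def2-TZVP gives this step a barrier of 28.4 kcal/mol and a reaction energy of -32.2 kcal/mol. At ωB97M-V/def2-TZVP the median reaction energy for this step's class would be about -36 kcal/mol in place of -31.9 kcal/mol.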